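Groups first. In `CC(=O)/[CH:8]=[N+:4](/C)[O-:6]` the carbon C8 carries an acetyl group and one hydrogen, N4 carries a methyl group and a formal positive charge, and O6 bears the formal negative charge. In `C=CC[CH:2]=[CH2:7]` the carbon C2 carries the allyl group, and C7 is a bare methylene end. Now I write the whole step down: `CC(=O)/[CH:8]=[N+:4](/C)[O-:6].C=CC[CH:2]=[CH2:7]>>C=CC[C@@H:2]1[C@@H:8](C(C)=O)[N:4](C)[O:6][CH2:7]1`.

As drawn, from left to right, this step is a 1,3-dipolar cycloaddition of a nitrone to an alkene.

I read the changes off the drawing. Two bonds form, C8-C2 and O6-C7. C8-N4 drops to a single bond, and C2-C7 drops to a single bond. In the product C2, C8, N4, O6 and C7 make a five-membered ring. The double bond at the far end of the allyl group stays as drawn. The saddle point here is endo, with the acetyl carbonyl group s-trans to the C8-N4 double bond.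

What could be guessed from this alone? The forecaster reasoned that the acetyl group on C8 would lower the empty orbital of the nitrone. That should make the barrier smaller than for a plain alkyl nitrone. The forecaster expected a penalty for joining C8 to the internal carbon C2 and O6 to the terminal carbon C7. The allyl group on C2 should add some resistance at that carbon. The forecaster concluded that these effects would offset each other in part. The forecaster reasoned that turning two pi bonds into two single bonds should make the step strongly downhill. It expected the loss of conjugation between the acetyl group and the carbon-nitrogen double bond to erode that a little.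

Now I need an energy. Energies are given in electronic energy at ωB97M-V/def2-TZVP//B3LYP-D3(BJ)/def2-SVP in the gas phase and a barrier is counted from the separated molecules, unless something else is named. I commit to one number first. The calculation gives a barrier of 13.8 kcal/mol at ωB97M-V/def2-TZVP//B3LYP-D3(BJ)/def2-SVP in the gas phase, in electronic energy, above the separated molecules. On the height of this saddle point, the blind forecast of 15.5 kcal/mol for the barrier in electronic energy above the separated molecules at ωB97M-V/def2-TZVP//B3LYP-D3(BJ)/def2-SVP in the gas phase proved 1.7 kcal/mol too high, which counts as a hit.

But where do I start counting? Counted the other way, the climb comes out as a barrier of 19.7 kcal/mol at ωB97M-V/def2-TZVP//B3LYP-D3(BJ)/def2-SVP in the gas phase, in electronic energy, above the complex of the two partners. How far apart do the two zeros lie? Counted from the complex of the two partners the barrier in electronic energy at B3LYP-D3(BJ)/def2-SVP in the gas phase is 8.1 kcal/mol higher than counted from the separated molecules. The depth of the complex is no sharp number here: in a double-zeta basis close partners borrow each other's basis functions, and that lowers both the complex and the transition state by a few kcal/mol against the separated molecules.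

Next I keep the geometries and change the method. The barrier in electronic energy above the separated molecules in the gas phase, always with the saddle point and the minima on both sides as optimised at B3LYP-D3(BJ)/def2-SVP, comes to 9.4 kcal/mol at B3LYP-D3(BJ)/def2-SVP, 19.4 kcal/mol at B3LYP/6-31G(d), 12.3 kcal/mol at M06-2X/6-311+G(d,p), 12.1 kcal/mol at PBE0-D3(BJ)/def2-TZVP and 13.8 kcal/mol at ωB97M-V/def2-TZVP. I take the shifts one at a time. In electronic energy in the gas phase, the change from B3LYP-D3(BJ)/def2-SVP to B3LYP/6-31G(d)//B3LYP-D3(BJ)/def2-SVP raises the barrier, counted from the separated molecules, by 10.0 kcal/mol. Next, in electronic energy in the gas phase, the change from B3LYP-D3(BJ)/def2-SVP to M06-2X/6-311+G(d,p)//B3LYP-D3(BJ)/def2-SVP raises the barrier, counted from the separated molecules, by 2.9 kcal/mol. Third, in electronic energy in the gas phase, the change from B3LYP-D3(BJ)/def2-SVP to PBE0-D3(BJ)/def2-TZVP//B3LYP-D3(BJ)/def2-SVP raises the barrier, counted from the separated molecules, by 2.7 kcal/mol.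

Now I wrap the molecules in a continuum. The barrier, counted from the separated molecules, rises by 1.5 kcal/mol on the way from the gas phase into a conductor-like polarizable continuum model of toluene, at B3LYP-D3(BJ)/def2-SVP, in electronic energy, and the barrier, counted from the separated molecules, rises by 2.2 kcal/mol on the way from the gas phase into the SMD (solvation model based on density) continuum model of toluene, at B3LYP-D3(BJ)/def2-SVP, in electronic energy. For the other solvent, the barrier, counted from the separated molecules, rises by 2.7 kcal/mol on the way from the gas phase into a conductor-like polarizable continuum model of acetonitrile, at B3LYP-D3(BJ)/def2-SVP, in electronic energy, and the barrier, counted from the separated molecules, rises by 2.8 kcal/mol on the way from the gas phase into the SMD (solvation model based on density) continuum model of acetonitrile, at B3LYP-D3(BJ)/def2-SVP, in electronic energy.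

Where does the step lead? The two sides differ by a -33.3 kcal/mol reaction energy at ωB97M-V/def2-TZVP//B3LYP-D3(BJ)/def2-SVP in the gas phase, in electronic energy, between the separate, relaxed molecules of the two sides. As for the overall energy change, the blind forecast of -28.0 kcal/mol for the reaction energy in electronic energy between the separate, relaxed molecules of the two sides at ωB97M-V/def2-TZVP//B3LYP-D3(BJ)/def2-SVP in the gas phase proved 5.3 kcal/mol too high. The path itself spans a -27.4 kcal/mol reaction energy at ωB97M-V/def2-TZVP//B3LYP-D3(BJ)/def2-SVP in the gas phase, in electronic energy, between the minima at the two ends of the path. The optimisation method has a -19.7 kcal/mol reaction energy at B3LYP-D3(BJ)/def2-SVP in the gas phase, in electronic energy, between the minima at the two ends of the path.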